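`CO[c:9]1o[cH:3][cH:7][cH:6]1.C/[CH:2]=[CH:5]/C=O`

Two carbon-carbon bonds have to be made: C9-C2 forms and C3-C5 forms. Nothing is broken outright. The partners are `CO[c:9]1o[cH:3][cH:7][cH:6]1`, a five-membered ring that carries a methoxy group on C9, and `C/[CH:2]=[CH:5]/C=O`, an alkene with a methyl group on C2 and an aldehyde group on C5. In the ring partner C9-C6 drops to a single bond, C7-C3 drops to a single bond, and C6-C7 rises to a double bond. In the alkene C2-C5 drops to a single bond. The product `CO[C@@:9]12O[C@@H:3]([CH:7]=[CH:6]1)[C@H:5](C=O)[C@H:2]2C` keeps the ring oxygen as a bridge between C9 and C3. At the saddle point the reacting atoms C9, C6, C7, C3, C5 and C2 form a ring of six atoms, and the approach is exo, with the s-cis form of the alkene partner. The saddle point and the minima on both sides were optimised at B3LYP-D3(BJ)/def2-SVP; each further level is a single point on those geometries. How high is the barrier of this step, and by how much does the number depend on the level that is named with it? A convention comes before any energy: the level is B3LYP-D3(BJ)/def2-SVP in the gas phase and the energies are given in electronic energy, unless something else is named; a barrier is counted from the separated molecules. At the geometry's own level the step has a 16.0 kcal/mol barrier in electronic energy above the separated molecules at B3LYP-D3(BJ)/def2-SVP in the gas phase. With the dispersion term left out, the result is a 26.3 kcal/mol barrier in electronic energy above the separated molecules at B3LYP/def2-SVP//B3LYP-D3(BJ)/def2-SVP in the gas phase. The next level in the series yields a 20.5 kcal/mol barrier in electronic energy above the separated molecules at M06-2X/def2-TZVP//B3LYP-D3(BJ)/def2-SVP in the gas phase. The remaining level yields a 16.6 kcal/mol barrier in electronic energy above the separated molecules at PBE0-D3(BJ)/def2-TZVP//B3LYP-D3(BJ)/def2-SVP in the gas phase.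

What does each level say of the two sides of the reaction? The geometry's own level has a -8.8 kcal/mol reaction energy in electronic energy between the separate, relaxed molecules of the two sides at B3LYP-D3(BJ)/def2-SVP in the gas phase. Its counterpart free of the dispersion term has a 0.4 kcal/mol reaction energy in electronic energy between the separate, relaxed molecules of the two sides at B3LYP/def2-SVP//B3LYP-D3(BJ)/def2-SVP in the gas phase. Then come a -9.9 kcal/mol reaction energy in electronic energy between the separate, relaxed molecules of the two sides at M06-2X/def2-TZVP//B3LYP-D3(BJ)/def2-SVP in the gas phase and a -13.5 kcal/mol reaction energy in electronic energy between the separate, relaxed molecules of the two sides at PBE0-D3(BJ)/def2-TZVP//B3LYP-D3(BJ)/def2-SVP in the gas phase.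

The shifts of the barrier are taken in the same order of levels. As for the dispersion term, at B3LYP-D3(BJ)/def2-SVP, in electronic energy, the D3(BJ) dispersion term lowers the barrier, counted from the separated molecules, by 10.3 kcal/mol. Set against B3LYP-D3(BJ)/def2-SVP, M06-2X/def2-TZVP//B3LYP-D3(BJ)/def2-SVP raises the barrier, counted from the separated molecules, by 4.6 kcal/mol, both in electronic energy in the gas phase. Set against B3LYP-D3(BJ)/def2-SVP, PBE0-D3(BJ)/def2-TZVP//B3LYP-D3(BJ)/def2-SVP moves the barrier, counted from the separated molecules, by 0.6 kcal/mol, which counts as about the same, both in electronic energy in the gas phase.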